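Notes to self on one step, drawn as `C=[CH:7]C.C=[C:5](C)[NH2:9]>>C=[C:7](C)[C:5](=C)C.[NH3:9]`.

The forecaster reasoned on sight that this would be a four-center exchange between two vinylic sites. Partner A is `C=[CH:7]C`, which bears H7 and C7, and partner B is `C=[C:5](C)[NH2:9]`, which bears C5 and N9. Reading the drawing: each partner has a methyl group and a methylene end on the reacting carbon, C7 holds H7 and C5 holds the amino group. Two bonds form, C5-C7 and N9-H7, and two break, C7-H7 and C5-N9. The reacting atoms C5, C7, H7 and N9 make a ring of four atoms at the transition state. The drawn product keeps both double bonds, now linked through C5-C7, and the nitrogen leaves with H7 as ammonia.

The forecaster judged that such a step would be intrinsically costly. It reasoned that C7-H7 would be strong and poorly polarized. It thought the amino group would be a poor leaving group from a vinylic carbon. The four-center arrangement should force the forming C5-C7 bond and the moving hydrogen into geometries far from their preferred directions. The lone pair on N9 should help a little as the acceptor of the hydrogen. The forecaster reasoned that the bonds formed would be at least as strong as those broken. The conjugated diene should then leave the step roughly thermoneutral to mildly exothermic. The forecaster concluded that poor orbital overlap in the four-center ring would dominate the barrier. For a nearly thermoneutral exchange it expected a central transition state. The forecaster pictured C5-N9 as stretched and partly broken. N9-H7 should be partly formed, with H7 shared between C7 and N9.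

Now for the calculation. Energies are given in electronic energy at B3LYP-D3(BJ)/def2-SVP in the gas phase, unless something else is named, and a barrier is counted from the complex of the two partners. How high is the climb for this exchange? The calculation arrives at a barrier of 83.2 kcal/mol in electronic energy above the complex of the two partners at B3LYP-D3(BJ)/def2-SVP in the gas phase. The blind forecast of 70.0 kcal/mol for the barrier in electronic energy above the complex of the two partners at B3LYP-D3(BJ)/def2-SVP in the gas phase came out 13.2 kcal/mol too low. The step as a whole comes with a reaction energy in electronic energy between the minima at the two ends of the path at B3LYP-D3(BJ)/def2-SVP in the gas phase that comes to -3.9 kcal/mol. Across the two partners, the gap from the HOMO of partner A to the LUMO of partner B, 8.1 eV, is larger than the gap from the HOMO of partner B to the LUMO of partner A, 5.9 eV.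

Where does the carbon-nitrogen bond stand at the saddle point? It shows a C5-N9 distance of 1.40 Å at the reactant end of the path and then a C5-N9 distance of 1.51 Å at the transition state. The forecast of 2.05 Å for C5-N9 came out 0.54 Å too long. Across the ring, the optimised structure has an N9-H7 distance of 1.08 Å. The forecast of 1.35 Å for N9-H7 came out 0.27 Å too long. The product end brings an N9-H7 distance of 1.02 Å at the product end of the path. The other two reacting distances at the saddle point are a C5-C7 distance of 2.20 Å at the transition state and a C7-H7 distance of 1.89 Å.

How far has each bond come at the saddle point? Charges are IAO charges and bond orders are Wiberg bond orders in the IAO basis. The bond order of C5-C7 at the transition state, 0.35, is smaller than that of N9-H7, 0.71. The bond order of C5-N9 at the transition state, 0.88, is larger than that of C7-H7, 0.13. C5-C7 has covered 32% of the way to its product bond order at the transition state, and C5-N9 has covered 22% of the way to its product bond order. N9-H7 has covered 75% of the way to its product bond order, and C7-H7 has covered 86% of the way to its product bond order. The four forming and breaking bonds have made 54% of their change in bond order on average. The blind forecast that the transition state would be central holds: the transition state is central.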